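`[CH2:2]=[O+:9][O-:4].Clc1ccccc1C[OH:6]`

Which bonds have to be made and which broken among C2-O6, O4-H6 and O6-H6 in `[CH2:2]=[O+:9][O-:4].Clc1ccccc1C[OH:6]>>Clc1ccccc1C[O:6][CH2:2][O:9][OH:4]`?

The step drawn here, read from left to right, is an addition of the O-H bond of a single water or alcohol molecule across a carbonyl oxide, computed in the gas phase.

C2-O6 and O4-H6 are new on the product side, and O6-H6 is gone. H6 passes from O6 to O4, and O6 takes up C2. C2-O9 drops to a single bond.

What is the molecule that receives these atoms? `[CH2:2]=[O+:9][O-:4]` is the carbonyl oxide, a chain of three heavy atoms. C2 is a methylene end with two hydrogens and no other substituent. It is doubly bonded to O9, which carries the formal positive charge, and O9 is singly bonded to O4, which carries the formal negative charge.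

What is the alcohol? `[OH:6]Cc1ccccc1Cl` has a benzene ring with a chlorine on one ring carbon. The neighbouring ring carbon bears a methylene group, and O6 sits on that methylene carbon with H6 as its hydrogen.

What does the product side hold? `[OH:4][O:9][CH2:2][O:6]Cc1ccccc1Cl` is one neutral molecule with no formal charges. Its C2 is a methylene carbon between O6 and O9, and its chain ends in O4 bearing the former H6, a hydroperoxide end.

Reaction energies are differences between the separate, relaxed molecules of the two sides; one set of geometries, optimised at B3LYP-D3(BJ)/def2-SVP, serves both levels; the energies are electronic, in the gas phase. The reaction energy of this step is -56.2 kcal/mol at B3LYP-D3(BJ)/def2-SVP, -49.0 kcal/mol at B3LYP-D3(BJ)/def2-TZVP; the shift is +7.2 kcal/mol. Within the class, over 95 counted steps, the median shift is +8.8 kcal/mol, with eight of ten between +6.6 kcal/mol and +10.3 kcal/mol; this step, one of those counted, lies inside that span. Given a further step of the class, the reaction energy at B3LYP-D3(BJ)/def2-TZVP is estimated as the one at B3LYP-D3(BJ)/def2-SVP plus 8.8 kcal/mol; 2.2 kcal/mol is the margin, that span's farthest reach from its median; that margin is on the change of level alone. Applied to this step, the rule turns -56.2 kcal/mol into -47.4 kcal/mol (plus 8.8 kcal/mol), against -49.0 kcal/mol at B3LYP-D3(BJ)/def2-TZVP; the two values lie 1.6 kcal/mol apart, inside the margin.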